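In `[CH2:6]=[N+:5]([O-:1])C1CC1` the nitrogen N5 carries a cyclopropyl group and a formal positive charge; it is bonded to the oxygen O1, which has a formal negative charge, and double-bonded to the unsubstituted methylene carbon C6. In `[CH2:8]=[CH:7]CC#N` the double bond joins C7, which bears a cyanomethyl group and one hydrogen, to the terminal methylene carbon C8; one methylene carbon separates the cyano group from C7. The reaction as drawn is `C1CC1[N+:5](=[CH2:6])[O-:1].N#CC[CH:7]=[CH2:8]>>N#CC[C@H:7]1[O:1][N:5](C2CC2)[CH2:6][CH2:8]1`. As drawn, from left to right, this step is a 1,3-dipolar cycloaddition of a nitrone to an alkene. Two bonds form between the two molecules: C6-C8 links the two methylene ends, and O1-C7 links the oxygen to the substituted alkene carbon. C6-N5 drops to a single bond, and C8-C7 drops to a single bond. The product has a new five-membered ring of O1, N5, C6, C8 and C7, in which N5 and O1 are formally neutral. C7 is now a stereocentre bearing O1, C8, the cyanomethyl group and one hydrogen. In this class two molecules meet at the saddle point; its barriers here are measured from the separated molecules, at B3LYP-D3(BJ)/def2-SVP, gas phase, on that level's own geometries and harmonic frequencies. The transition state computed for this step is the endo one; the exo one lies lower in energy. A barrier with zero-point energy is the electronic barrier plus the change in the energy that vibrations retain at absolute zero. For this step the calculation gives 8.6 kcal/mol in electronic energy and 10.2 kcal/mol with zero-point energy: its correction is +1.6 kcal/mol. Over 319 counted steps of the class: a median correction of +1.6 kcal/mol, +1.2 kcal/mol to +1.9 kcal/mol for four in five; this step's correction lies inside that range. On a further step of the class add 1.6 kcal/mol to the electronic barrier and keep a margin of 0.4 kcal/mol: that held in at least four of five counted steps. Checked on this step itself: 10.2 kcal/mol from the rule, 10.2 kcal/mol from the calculation, a distance of 0.0 kcal/mol, inside the margin.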